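`[N-:7]=[N+:8]=[O:4].COC[CH:5]=[C:2](C)C>>COC[C@@H:5]1[O:4][N:8]=[N:7][C:2]1(C)C`

`[N-:7]=[N+:8]=[O:4].C[C:2](C)=[CH:5]OC(F)(F)F>>C[C:2]1(C)[N:7]=[N:8][O:4][C@H:5]1OC(F)(F)F`

Each of the two reactions drawn here, read from left to right, is a 1,3-dipolar cycloaddition of nitrous oxide to an alkene.

The single change between the two structures is the group on C5, an atom that gains a bond in the reaction. In the methoxymethyl member, C5 carries a methylene carbon that leads on to an oxygen and a methyl group. In the trifluoromethoxy member, C5 carries an oxygen directly, and that oxygen holds a carbon with three fluorines. The rest of the alkene is the same in both: C5 has one hydrogen and a double bond to C2, and C2 carries two methyl groups. The other partner is also the same: nitrous oxide, a chain of three atoms with N8 in the middle between N7 and O4, a formal positive charge on N8 and a formal negative charge on N7. Two new bonds form, O4-C5 and N7-C2, tying the ends of that chain to the two alkene carbons. C5-C2 drops to a single bond, and O4-N8 drops to a single bond. Each product is a five-membered ring, running C5, O4, N8, N7, C2, with a double bond between N7 and N8.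

The two barriers have the same kind of zero: the separated molecules; the numbers compared are electronic energies in the gas phase; which barrier is the lower is said only for gaps over 1.0 kcal/mol; one set of geometries, from B3LYP-D3(BJ)/def2-SVP, serves both levels. At B3LYP/def2-SVP one finds a barrier of 29.7 kcal/mol for the methoxymethyl member and of 31.2 kcal/mol for the trifluoromethoxy member: the methoxymethyl member has the lower barrier, by 1.5 kcal/mol. The methoxymethyl member comes to a barrier of 23.5 kcal/mol at B3LYP-D3(BJ)/def2-SVP, the trifluoromethoxy member to one of 25.5 kcal/mol: the two lie 2.0 kcal/mol apart, and the methoxymethyl member has the lower barrier. Between B3LYP/def2-SVP and B3LYP-D3(BJ)/def2-SVP the two barriers move by -6.2 kcal/mol (the methoxymethyl member) and -5.7 kcal/mol (the trifluoromethoxy member); the gap, the trifluoromethoxy member's barrier less the methoxymethyl member's, goes from +1.5 kcal/mol to +2.0 kcal/mol: a move of 0.5 kcal/mol. Among 214 counted pairs that 201 reactions of the class form, 5.6 kcal/mol is the median size of a barrier's move and 0.4 kcal/mol that of a gap's; eight of ten gaps move by 0.8 kcal/mol or less; where the gap is called at B3LYP/def2-SVP, in 111 pairs, the order holds at B3LYP-D3(BJ)/def2-SVP in 100, turns in none and is too close to call in 11; this pair is one of those counted. When a further pair of the class is taken up, the gap at B3LYP-D3(BJ)/def2-SVP is usually found within 0.8 kcal/mol of the gap at B3LYP/def2-SVP; a single barrier is another matter: its median move, 5.6 kcal/mol, is at least twice the gap's, 0.4 kcal/mol; these numbers leave aside how near either level comes to the truth. Worked on this pair: a move of 0.5 kcal/mol, within the allowance of 0.8 kcal/mol; the order of the two holds, with the methoxymethyl member the lower at B3LYP/def2-SVP as at B3LYP-D3(BJ)/def2-SVP.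

How often such an estimate holds was counted on some computed cases of the class; for further cases it may hold less often.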